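Question: how high is the barrier for the fragmentation `O=[C:6]([NH2:3])[CH2:7][CH:8]=[O:4]>>[OH:4][CH:8]=[CH2:7].O=[C:6]=[NH:3]`, and how does the number depend on the level at which it is evaluated?

Answer. Read the reactant `O=[C:6]([NH2:3])[CH2:7][CH:8]=[O:4]` as drawn. The amide carbon C6 carries a carbonyl oxygen, the amino nitrogen N3 and the methylene carbon C7. C7 is in turn joined to the aldehyde carbon C8, whose oxygen is O4. N3 bears the hydrogen H3. The products are `[OH:4][CH:8]=[CH2:7]` and `O=[C:6]=[NH:3]`, so the bookkeeping can be done bond by bond. O4-H3 forms. N3-H3 breaks. C6-C7 breaks, which separates the two fragments. N3-C6 rises to a double bond, C7-C8 rises to a double bond, and C8-O4 drops to a single bond. Counting round the chain H3, N3, C6, C7, C8, O4, the reacting atoms form a ring of six atoms at the saddle point.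

The saddle point and the minima on both sides were optimised at B3LYP-D3(BJ)/def2-SVP in the gas phase; every other level enters as a single point on those structures. Two things are open. How high is the climb to this saddle point? What does each of the other levels make of the same climb?

The convention comes before any energy: unless something else is named, an energy here is an electronic energy at B3LYP-D3(BJ)/def2-SVP in the gas phase, and a barrier is counted from the minimum at the reactant end of the path. The geometry's own level yields a 39.5 kcal/mol barrier in electronic energy above the minimum at the reactant end of the path at B3LYP-D3(BJ)/def2-SVP in the gas phase. Next in the order of the names comes a 40.0 kcal/mol barrier in electronic energy above the minimum at the reactant end of the path at B3LYP/def2-SVP//B3LYP-D3(BJ)/def2-SVP in the gas phase. The third value is a 43.8 kcal/mol barrier in electronic energy above the minimum at the reactant end of the path at ωB97M-V/def2-TZVP//B3LYP-D3(BJ)/def2-SVP in the gas phase.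

The reaction energies are taken in the same order. For the geometry's own level the calculation finds a reaction energy of 23.2 kcal/mol in electronic energy between the minima at the two ends of the path at B3LYP-D3(BJ)/def2-SVP in the gas phase. Then comes a reaction energy of 21.5 kcal/mol in electronic energy between the minima at the two ends of the path at B3LYP/def2-SVP//B3LYP-D3(BJ)/def2-SVP in the gas phase. The third entry is a reaction energy of 22.4 kcal/mol in electronic energy between the minima at the two ends of the path at ωB97M-V/def2-TZVP//B3LYP-D3(BJ)/def2-SVP in the gas phase.

Now the shifts of the barrier. Set against B3LYP-D3(BJ)/def2-SVP, B3LYP/def2-SVP//B3LYP-D3(BJ)/def2-SVP moves the barrier, counted from the minimum at the reactant end of the path, by 0.5 kcal/mol, which counts as about the same, both in electronic energy in the gas phase. Set against B3LYP-D3(BJ)/def2-SVP, ωB97M-V/def2-TZVP//B3LYP-D3(BJ)/def2-SVP raises the barrier, counted from the minimum at the reactant end of the path, by 4.4 kcal/mol, both in electronic energy in the gas phase.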